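For the step `CC(=O)c1ccc([C:1](=[O:7])[CH:2]=[C:9]=[O:10])cc1.CO[C:3]#[CH:8]>>CO[c:3]1[c:9](=[O:10])[cH:2][c:1](-c2ccc(C(C)=O)cc2)[o:7][cH:8]1`, how high is the barrier, and on what does the quoted number depend?

C1 carries the carbonyl oxygen O7 and a phenyl ring with an acetyl group at its para position. C2, with one hydrogen, links C1 to the ketene carbon C9, which bears O10. In the alkyne, C3 carries the methoxy group and C8 a hydrogen. The new ring of the product has six members, one of them oxygen. O7-C8 forms and C9-C3 forms. C1-C2 rises to a double bond, O7-C1 drops to a single bond, C2-C9 drops to a single bond, and C3-C8 drops to a double bond.

As drawn, from left to right, this step is a [4+2] cycloaddition of an alpha-oxoketene with an alkyne to a 4H-pyran-4-one.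

The forecaster reasoned that C9 would be strongly electrophilic. It thought that the acyl group on C1 would pull density toward O7. The para-substituted ring should withdraw further. The forecaster reasoned that the methoxy group on C3 would push density into the alkyne. That should shrink the frontier orbital gap between the two molecules. The forecaster reasoned that the straight alkyne and the ketene end would need few geometric changes. The forecaster concluded that these features should ease the climb. For the whole step the forecaster reasoned that two strong sigma bonds would replace two weaker pi bonds. It expected a stabilized conjugated ring at the end.

Energies are given in electronic energy at ωB97M-V/def2-TZVP//B3LYP-D3(BJ)/def2-SVP in the gas phase, unless something else is named, and a barrier is counted from the separated molecules. On that footing the step has a barrier of 25.2 kcal/mol in electronic energy above the separated molecules at ωB97M-V/def2-TZVP//B3LYP-D3(BJ)/def2-SVP in the gas phase. The blind forecast of 12.0 kcal/mol for the barrier in electronic energy above the separated molecules at ωB97M-V/def2-TZVP//B3LYP-D3(BJ)/def2-SVP in the gas phase lies 13.2 kcal/mol under the calculated value.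

The count can also start elsewhere, at the minimum that the two partners form on approach. From there the step has a barrier of 28.5 kcal/mol in electronic energy above the complex of the two partners at ωB97M-V/def2-TZVP//B3LYP-D3(BJ)/def2-SVP in the gas phase. Counted from the complex of the two partners the barrier in electronic energy at B3LYP-D3(BJ)/def2-SVP in the gas phase is 5.1 kcal/mol higher than counted from the separated molecules. One caution: in a basis of this size each partner borrows the other's basis functions once the two are close, which lowers the complex and the transition state by a few kcal/mol against the separated molecules (basis-set superposition).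

Next comes the method. The structures stay as they are, and only the energy evaluated on them changes. In this comparison, on the geometries optimised at B3LYP-D3(BJ)/def2-SVP, the saddle point's and those of the minima on both sides, the barrier in electronic energy above the separated molecules in the gas phase comes to 17.1 kcal/mol at B3LYP-D3(BJ)/def2-SVP, 25.7 kcal/mol at M06-2X/6-311+G(d,p), 22.2 kcal/mol at M06-2X/6-31G(d), 19.8 kcal/mol at PBE0-D3(BJ)/def2-TZVP and 25.2 kcal/mol at ωB97M-V/def2-TZVP. Set against the geometry's own level, in electronic energy in the gas phase, the change from B3LYP-D3(BJ)/def2-SVP to M06-2X/6-311+G(d,p)//B3LYP-D3(BJ)/def2-SVP raises the barrier, counted from the separated molecules, by 8.6 kcal/mol. In electronic energy in the gas phase, the change from B3LYP-D3(BJ)/def2-SVP to M06-2X/6-31G(d)//B3LYP-D3(BJ)/def2-SVP raises the barrier, counted from the separated molecules, by 5.1 kcal/mol. Finally, in electronic energy in the gas phase, the change from B3LYP-D3(BJ)/def2-SVP to PBE0-D3(BJ)/def2-TZVP//B3LYP-D3(BJ)/def2-SVP raises the barrier, counted from the separated molecules, by 2.7 kcal/mol.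

The step leads to the ring `COc1coc(-c2ccc(C(C)=O)cc2)cc1=O`. The two sides differ by a reaction energy of -60.3 kcal/mol in electronic energy between the separate, relaxed molecules of the two sides at ωB97M-V/def2-TZVP//B3LYP-D3(BJ)/def2-SVP in the gas phase. The blind forecast of -55.0 kcal/mol for the reaction energy in electronic energy between the separate, relaxed molecules of the two sides at ωB97M-V/def2-TZVP//B3LYP-D3(BJ)/def2-SVP in the gas phase lies 5.3 kcal/mol over the calculated value. The path itself has a reaction energy of -56.9 kcal/mol in electronic energy between the minima at the two ends of the path at ωB97M-V/def2-TZVP//B3LYP-D3(BJ)/def2-SVP in the gas phase. The same two minima also give a reaction energy of -62.1 kcal/mol in electronic energy between the minima at the two ends of the path at B3LYP-D3(BJ)/def2-SVP in the gas phase.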